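Methyl, trifluoroacetyl, methoxy and methyl groups sit on or next to the reacting atoms of the step drawn as `C[N+:3](=[CH2:1])[N-:5]C(=O)C(F)(F)F.CO/[CH:7]=[CH:4]/C>>CO[C@H:7]1[CH2:1][N:3](C)[N:5](C(=O)C(F)(F)F)[C@@H:4]1C`. As drawn, from left to right, this step is a 1,3-dipolar cycloaddition of an azomethine imine to an alkene. The dipole `C[N+:3](=[CH2:1])[N-:5]C(=O)C(F)(F)F` has a middle nitrogen, N3, which carries a methyl group and a formal positive charge. N3 is double-bonded to the methylene end C1 and single-bonded to N5. N5 carries the formal negative charge and is also bonded to the carbonyl carbon of the trifluoroacetyl group. The alkene `CO/[CH:7]=[CH:4]/C` joins C7 and C4 by a double bond, and each of these two carbons bears one hydrogen. C7 carries a methoxy group through its oxygen, and C4 carries a methyl group; as drawn, these two groups stand trans across the double bond. The product `CO[C@H:7]1[CH2:1][N:3](C)[N:5](C(=O)C(F)(F)F)[C@@H:4]1C` is a neutral five-membered ring of three carbons and two nitrogens, with the ring atoms in the order C7, C1, N3, N5, C4. Two bonds are new on the product side. C1-C7 forms between the methylene end of the dipole and the methoxy-bearing carbon of the alkene. N5-C4 forms between the acylated nitrogen and the methyl-bearing carbon. C1-N3 drops to a single bond. C7-C4 drops to a single bond. The formal charges on N3 and N5 are absent from the product. C7 and C4 are stereocentres in the product, each drawn with a defined configuration.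
Each reaction energy is taken between the separate, relaxed molecules of the two sides; both levels are run on one set of geometries, from B3LYP-D3(BJ)/def2-SVP; electronic energies in the gas phase are used throughout. This step's reaction energy reads -41.8 kcal/mol at B3LYP-D3(BJ)/def2-SVP and -33.3 kcal/mol at B3LYP-D3(BJ)/def2-TZVP; the shift is +8.5 kcal/mol. Within the class, over 238 counted steps, the shift has a median of +8.8 kcal/mol, eight of ten from +8.0 kcal/mol to +10.1 kcal/mol; among those counted, this step lies inside that span. For a further step of this class, add 8.8 kcal/mol to its reaction energy at B3LYP-D3(BJ)/def2-SVP to estimate the one at B3LYP-D3(BJ)/def2-TZVP, give or take 1.3 kcal/mol, as far as that span reaches from the median; the margin is on the shift between the two levels alone, not on how accurate either level is. For this step the rule yields -41.8 kcal/mol plus 8.8 kcal/mol, that is -33.0 kcal/mol; the value computed at B3LYP-D3(BJ)/def2-TZVP is -33.3 kcal/mol; the difference, 0.3 kcal/mol, is inside the margin.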